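How do this azide and this alkyne join into a ring, bond by bond, and where along the way does the transition state come?

Good question, and the patient way to answer it is to start from the structures, at the reactant end of the path. The reaction as drawn is `CC(C)[N:2]=[N+:6]=[N-:1].COC(=O)C[C:7]#[CH:3]>>COC(=O)C[c:7]1[n:1][n:6][n:2](C(C)C)[cH:3]1`. The step drawn here, read from left to right, is a 1,3-dipolar cycloaddition of an azide to an alkyne.

In the azide `CC(C)[N:2]=[N+:6]=[N-:1]`, three nitrogen atoms form a chain. N2 carries the isopropyl group, N6 stands in the middle with a formal positive charge, and N1 sits at the terminus with a formal negative charge. In the alkyne `COC(=O)C[C:7]#[CH:3]`, C3 is the terminal carbon and bears the hydrogen, while C7, the other carbon of the triple bond, bears the methylene group that leads on to the methyl ester.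

Now read the two ends of the arrow against each other. The product `COC(=O)C[c:7]1[n:1][n:6][n:2](C(C)C)[cH:3]1` holds a five-membered ring of three nitrogen atoms and two carbon atoms. Two bonds form to close it: N2-C3 and N1-C7. The isopropyl group stays on N2, and the methylene group stays on C7.

Before any number enters, two conventions. For all that follows, the level is B3LYP-D3(BJ)/def2-SVP in the gas phase, the energies are given in electronic energy and a barrier is counted from the complex of the two partners, unless something else is named. For the bonds, bond orders are Wiberg bond orders in the IAO basis.

Look now at the pair N2-C3 and N1-C7: the point at 26% of the stretch of the path in which the bonds change has an electronic energy at B3LYP-D3(BJ)/def2-SVP in the gas phase of 18.4 kcal/mol above the complex of the two partners, with 2.20 Å for N2-C3 (bond order 0.25), 2.27 Å for N1-C7 (0.23).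

Where does the transition state lie? The transition state lies at 29% of the stretch of the path in which the bonds change. In the calculation, the climb to it comes out as a barrier of 18.5 kcal/mol at B3LYP-D3(BJ)/def2-SVP in the gas phase, in electronic energy, above the complex of the two partners. Beside it stands a barrier of 22.4 kcal/mol at ωB97M-V/def2-TZVP//B3LYP-D3(BJ)/def2-SVP in the gas phase, in electronic energy, above the complex of the two partners.

How far have the bond changes come at that saddle point? Judged by how far the bond changes have come at the transition state, 22% on average (under 40% early, over 60% late), the transition state is early; the per cent of the stretch says where it lies on the way, which is another measure.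

At the transition state, how do N2-C3 and N1-C7 stand against each other? At the transition state, N2-C3 and N1-C7 are about equally far along.

The path has a single stage.

Do N2-C3 and N1-C7 change together or one after the other? Along the path N2-C3 and N1-C7 change together. N2-C3 reaches half of its change at 54% of the stretch of the path in which the bonds change, and N1-C7 reaches half of its change at 56% of that stretch.

Back at N2-C3 and N1-C7, the point at 96% of the stretch of the path in which the bonds change has an electronic energy at B3LYP-D3(BJ)/def2-SVP in the gas phase of 48.8 kcal/mol below the complex of the two partners, with 1.45 Å for N2-C3 (bond order 1.18), 1.42 Å for N1-C7 (1.24).

Mind that the point at 96% of that stretch is not the path's end: its energy stands 23.0 kcal/mol above the minimum at the product end of the path.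

Across the whole path, the calculation finds a -71.8 kcal/mol reaction energy at B3LYP-D3(BJ)/def2-SVP in the gas phase, in electronic energy, between the minima at the two ends of the path.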